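Notes to self on this step: `COC(=O)[CH:7]=[N+:6]=[N-:4].COC(=O)C[C:1]#[CH:8]>>COC(=O)C[C:1]1=[CH:8][N:4]=[N:6][C@@H:7]1C(=O)OC`.

Right away the forecaster reasoned that the ester group on C7 should draw electron density out of the carbon end of the diazo unit. From this the forecaster mistook N4 for the relatively nucleophilic end and C7 for the electrophilic end, though in a diazo compound the nucleophilic end is the carbon.

As drawn, from left to right, this step is a 1,3-dipolar cycloaddition of a diazo compound to an alkyne.

Partner A is `COC(=O)[CH:7]=[N+:6]=[N-:4]`, which bears N4, N6 and C7, and partner B is `[CH:8]#[C:1]CC(=O)OC`, which bears C1 and C8.

Reading the drawing: C7 carries an ester group and one hydrogen, C1 carries the methylene that leads to the second ester group, and C8 is the terminal carbon with its hydrogen. C7-C1 and N4-C8 form, and these two new bonds close a five-membered ring of C1, C8, N4, N6 and C7. C7-N6 drops to a single bond. C1-C8 is a triple bond on the left and a double bond on the right.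

Back to the forecast, for the other partner. The forecaster judged the alkyne to be essentially unactivated, with the ester one carbon removed from the triple bond and exerting only an inductive pull. It reasoned that pairing C7 with C1 and N4 with C8 would give a well-matched orbital interaction without strong polarization. The barrier should then sit somewhat above what activated alkynes would give. The forecaster pictured a clearly asynchronous transition state, and it expected the carbon-carbon bond to be more developed than the nitrogen-carbon bond. N4-C8 should therefore stand longer than C7-C1 there. The forecaster also expected an early transition state, since both bonds should remain long and the ring should not yet have begun to flatten. The whole thing should look like a reactant-like adduct and a long way from a half-formed ring.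

Now the calculation. The path has a single stage, and the saddle point on it has a single imaginary frequency of 495i cm-1.

The carbon-carbon contact comes up now: the optimised structure has C7-C1 at 2.26 Å at the transition state. The forecast of 2.25 Å for C7-C1 is 0.01 Å shorter than the calculated value and counts as a hit.

On the nitrogen end, the same structure has N4-C8 at 2.19 Å. The forecast of 2.45 Å for N4-C8 is 0.26 Å longer than the calculated value. The guess that N4-C8 would stand longer than C7-C1 does not hold.

For scale, the finished ring has C7-C1 at 1.51 Å at the product end of the path and N4-C8 at 1.42 Å.

Next, what it costs to reach this geometry. Energies are given in electronic energy at ωB97M-V/def2-TZVP//B3LYP-D3(BJ)/def2-SVP in the gas phase and a barrier is counted from the separated molecules, unless something else is named.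

Distortion comes up now, partner by partner. The electronic distortion energy of partner A at B3LYP-D3(BJ)/def2-SVP in the gas phase, 22.1 kcal/mol, is larger than that of partner B, 11.9 kcal/mol. Set against that cost is an electronic interaction energy of -22.4 kcal/mol between the two distorted partners at the transition state at B3LYP-D3(BJ)/def2-SVP in the gas phase. The 22.1 kcal/mol of electronic energy to distort partner A, the 11.9 kcal/mol of electronic energy to distort partner B and the electronic interaction energy of -22.4 kcal/mol between them add up to the barrier of 11.6 kcal/mol in electronic energy above the separated molecules at B3LYP-D3(BJ)/def2-SVP in the gas phase.

Which frontier pairing has the narrower gap? The gap from the HOMO of partner A to the LUMO of partner B at B3LYP-D3(BJ)/def2-SVP, 6.9 eV, is larger than the gap from the HOMO of partner B to the LUMO of partner A at B3LYP-D3(BJ)/def2-SVP, 5.5 eV.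

For the climb itself, the calculation arrives at a barrier of 16.8 kcal/mol above the separated molecules, in electronic energy at ωB97M-V/def2-TZVP//B3LYP-D3(BJ)/def2-SVP in the gas phase. The blind forecast of 18.0 kcal/mol for the barrier in electronic energy above the separated molecules at ωB97M-V/def2-TZVP//B3LYP-D3(BJ)/def2-SVP in the gas phase lies 1.2 kcal/mol over the calculated value and counts as a hit.

For the whole step, the calculation has a -51.8 kcal/mol reaction energy between the separate, relaxed molecules of the two sides, in electronic energy at ωB97M-V/def2-TZVP//B3LYP-D3(BJ)/def2-SVP in the gas phase.

How far have the bonds come at the saddle point? The charges are IAO charges and the bond orders are of Wiberg's kind, in the IAO basis, at B3LYP-D3(BJ)/def2-SVP. The two new bonds appear there as C7-C1 with a bond order of 0.30 at the transition state and N4-C8 with a bond order of 0.32. In terms of progress, C7-C1 has made 30% of its change in bond order, and N4-C8 has made 28% of its change in bond order. The two forming bonds have made 29% of their change in bond order on average, and the structure has a synchronicity of 0.96 at the transition state. That is closer to synchronous than the forecaster pictured.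

The other bonds on the ring at that point are C7-N6 with a bond order of 1.25 at the transition state, C1-C8 with a bond order of 2.53 and N6-N4 with a bond order of 2.30.

The blind forecast that the transition state would be early holds: this is an early transition state.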